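A: `C[C@@H]1[C@H:8]([C:12]#[CH:14])[C@@H:4]1[CH3:1]>>C[C@H]([CH:8]=[C:12]=[CH2:14])[CH:4]=[CH2:1]` is the first reaction. C8 and C4 are two of the three carbons of a cyclopropane ring, each with one hydrogen. C8 carries an ethynyl group made of C12, the inner alkyne carbon, and C14, the terminal one with its own hydrogen. C4 carries a methyl group whose carbon is C1, and H1 is one of the three hydrogens on C1. `C/[N:5]=[C:13](C)/[C:6](N)=[CH:3]/C>>C[N:5]1[CH:3](C)[C:6](N)=[C:13]1C` is the second reaction. N5 is the nitrogen of an imine and bears a methyl group. C13 is the imine carbon, also with a methyl group. C6 is bonded to C13, bears an amino group, and is doubly bonded to C3. C3 is the alkene end of the chain, with one hydrogen and one methyl group.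

B: The third carbon of the cyclopropane ring has no label. Say what it bears.

A: A methyl group and one hydrogen. It is bonded to C8 and to C4 on both sides of the arrow, and its own bonds are drawn alike on the two sides.

B: Go through the bonds of the cyclopropane, beginning with those to H1.

A: C1-H1 breaks and C14-H1 forms: the hydrogen leaves the methyl carbon and ends on the terminal alkyne carbon. C4-C8 breaks, and the three-membered ring is open. C4-C1 rises to a double bond, and C8-C12 rises to a double bond. C12-C14 is drawn triple on the left and double on the right.

B: Then name the groups in `C[C@H]([CH:8]=[C:12]=[CH2:14])[CH:4]=[CH2:1]`.

A: A vinyl group, C4 and C1, and an allene, C8, C12 and C14, with two hydrogens on C14, one of them the former H1. Both hang on the unlabelled carbon, which keeps its methyl group. The cyclopropane and the alkyne are gone, and the molecule is an open chain. The reacting atoms C1, H1, C14, C12, C8 and C4 form a ring of six atoms at the transition state.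

B: List the bonds along the chain from N5 to C3.

A: C3-N5 forms, the one new bond, and it joins the two ends of the chain. C13-N5 drops to a single bond, C6-C13 rises to a double bond, and C6-C3 drops to a single bond. No bond breaks outright. The product `C[N:5]1[CH:3](C)[C:6](N)=[C:13]1C` is a four-membered ring of N5, C3, C6 and C13 with one double bond inside it, between C6 and C13. N5 is now an amine nitrogen with three single bonds, C3 is a saturated carbon that keeps its hydrogen and its methyl group, and the amino group remains on C6. The reacting atoms form a ring of four atoms at the transition state.

B: Set the cyclopropane beside the imine chain.

A: Alike: each starts as one molecule and ends as one isomer of it, and in each the changing bonds run round a closed loop of atoms. Different: the first reaction opens a ring and the second closes one; the first is a hydrocarbon, the second holds two nitrogens; the first moves a hydrogen atom from one carbon to another, while in the second all hydrogens remain on the atoms that bear them at the start. The loops are of six and of four atoms. Read off the drawings, one or more of the bonds that form or break in the first reaction end at a hydrogen atom, in the second reaction none does; both start from one molecule and end as one. All barriers here stand at ωB97M-V/def2-TZVP on geometries from B3LYP-D3(BJ)/def2-SVP in the gas phase; each barrier is counted from the minimum at the reactant end of the path. Temperature 298.15 K; zero-point and thermal terms from a frequency calculation at B3LYP-D3(BJ)/def2-SVP. For the first reaction, in kcal/mol: 42.2 in electronic energy, 38.5 with zero-point energy, 37.9 as an enthalpy, 39.5 as a free energy (harmonic, 1 atm), 39.5 as a free energy (low modes after Grimme, 1 M). For the second reaction, in kcal/mol: 42.7 in electronic energy, 41.9 with zero-point energy, 41.4 as an enthalpy, 43.1 as a free energy (harmonic, 1 atm), 42.6 as a free energy (low modes after Grimme, 1 M).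

B: Each side of each arrow holds a single molecule.

A: From 1 atm to 1 M neither free-energy barrier moves: in each reaction one species becomes one saddle point. The low modes' treatment after Grimme moves the first reaction's barrier by about -0.1 and the second's by about -0.5 kcal/mol in the last step, apart from the standard state.

B: Put the hydrogen transfer with ring opening next to the four-ring closure.

A: For the ring opening and the ring closure, in electronic energy the two barriers lie within 1.0 kcal/mol of each other; in free energy (low modes after Grimme, 1 M) the second reaction's is the higher by 3.1 kcal/mol.

B: C1-H1 breaks, and it is a bond to hydrogen.

A: Comparing the hydrogen transfer with the ring closure, zero-point energy shifts the first reaction's barrier by -3.7 and the second reaction's by -0.8 kcal/mol; 2.9 kcal/mol lies between the two steps, and the lower one is the first reaction's.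

B: Count the bonds to hydrogen in each reactant off the drawings.

A: Ten in the cyclopropane and twelve in the imine, the two on the amino nitrogen included. In the computed spectra, the first reaction has ten modes above 2,500 cm-1 in the reactant and nine at the saddle point; the second has twelve and twelve; in both the first count equals the number of bonds to hydrogen atoms. Taking the hydrogen stretches apart from the rest of each molecule, the modes above 2,500 cm-1 move the first reaction's barrier by -4.5 and the second's by -0.3 kcal/mol: the first reaction's part is the lower by 4.2 kcal/mol; all other modes together move the first's by +0.8 and the second's by -0.5 kcal/mol. Across pairs of reactions chosen like the present one, the zero-point step is the lower where a hydrogen is among the atoms whose bonds form or break, as in 79 of 100 pairs of this kind. The modes above 2,500 cm-1 are the stretches of the bonds to hydrogen; in the first reaction the one such bond that breaks has no stretch of that kind at the saddle point: it has become the motion over the barrier, which carries no zero-point energy: so the first reaction's barrier with zero-point energy falls.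

B: Place the carbon-to-carbon hydrogen transfer among its own kind.

A: Among its relatives, the first reaction's zero-point step, -3.7 kcal/mol, lies between the first and the last tenth of the 830 reactions from one molecule, where a hydrogen goes from carbon to carbon: median -3.7, first and last tenth -5.2 and -2.7 kcal/mol. Turning to closures of four-membered rings, among the 2,894 reactions from one molecule with no hydrogen among the atoms whose bonds form or break, whose changing bonds close a ring of four, the zero-point step has a median of -1.9 and its first and last tenth at -3.3 and -0.8 kcal/mol: the second reaction's, -0.8 kcal/mol, lies just at the last of these two tenths.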